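Consider the reaction `[H]/N=[CH:4]\[CH:7]=N\[H].N[NH2:2]>>N=[CH2:7].[H]/N=[CH:4]\[NH:2]N`, in which a diimine and hydrazine give an imine of one carbon and a hydrazine-bearing imine. How high is the barrier, and what are the four distances between the reacting atoms at the transition state? What follows is electronic energy at B3LYP-D3/TZVP in the gas phase wherever nothing else is named, with each barrier counted from the separate reactants, each as the data set optimised it on its own. The energies are the RGD1 data set's own, at B3LYP-D3/TZVP; the set assigned the saddle point to this reaction with a trained classifier and reports no path followed from it at a DFT level; bond orders and charges are ours, at B3LYP-D3(BJ)/def2-SVP on the data set's geometries.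

Which bonds change? In the reactant `[H]/N=[CH:4]\[CH:7]=N\[H]` the two imine carbons C4 and C7 are joined by a single bond, and each carries one hydrogen and one doubly bonded nitrogen. In `N[NH2:2]` the nitrogen N2 carries H2. In the products C4 is bonded to N2 and C7 holds the former H2. So C7-C4 breaks and N2-H2 breaks, while N2-C4 forms and H2-C7 forms. Two bonds are lost and two are made, and both double bonds to nitrogen are drawn the same on the two sides.

What shape does the transition state have? The four reacting atoms N2, C4, C7 and H2 close a ring of four atoms, each changing bond being one of its edges.

What are the lengths of the four edges there? The calculation gives H2-C7 at 1.96 Å and N2-C4 at 1.55 Å and N2-H2 at 1.05 Å and C7-C4 at 2.46 Å at the transition state.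

How far has each bond changed at that geometry? To read this, the charges are IAO charges and the bond orders are of Wiberg's kind, in the IAO basis, at B3LYP-D3(BJ)/def2-SVP on the data set's geometries. For the two bonds between heavy atoms the calculation gives that C7-C4 has made 79% of its change in bond order at the transition state, and that N2-C4 has made 71% of its change in bond order. For the two bonds to hydrogen it gives that N2-H2 has made 22% of its change in bond order, and that H2-C7 has made 13% of its change in bond order.

How do the heavy-atom bonds compare with the bonds to H2? At the transition state, N2-C4 is further along than N2-H2, and C7-C4 is further along than H2-C7 at the transition state. As a single measure of how evenly the four changes are shared, the calculation gives a synchronicity of 0.59 at the transition state.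

Where does charge sit on the ring? C7 has given up its bond to C4 while H2 remains close to N2. The calculation gives C7 with a charge of -0.34 e at the transition state and H2 with a charge of 0.30 e.

How high is the climb? The calculation gives a 63.5 kcal/mol barrier in electronic energy at B3LYP-D3/TZVP in the gas phase (above the separate reactants, each as the data set optimised it on its own).

How do the two sides compare in energy? The calculation gives a -6.2 kcal/mol reaction energy in electronic energy at B3LYP-D3/TZVP in the gas phase (between the molecules of the two sides, each as the data set optimised it on its own).

And the way back? For the back reaction the calculation gives a 69.7 kcal/mol reverse barrier in electronic energy at B3LYP-D3/TZVP in the gas phase (above the separate products, each as the data set optimised it on its own).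

Answer: a barrier of 63.5 kcal/mol in electronic energy at B3LYP-D3/TZVP in the gas phase (above the separate reactants, each as the data set optimised it on its own); H2-C7 at 1.96 Å and N2-C4 at 1.55 Å and N2-H2 at 1.05 Å and C7-C4 at 2.46 Å at the transition state.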